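Look with me at two molecules. On seeing them, the forecaster thought of a cycloaddition, with the six-membered ring as the four-atom component. Partner A is `C[c:8]1[n:4][cH:3][cH:6][n:11][n:5]1`, which bears C3, N4, N5, C6, C8 and N11, and partner B is `[CH2:10]=[C:1](C)CC`, which bears C1 and C10. What can you read off the drawings? C8 carries a methyl group and is bonded to N4 and N5 in the ring. C6 carries a hydrogen and is bonded to C3 and N11. In the other molecule C1 carries a methyl and an ethyl group, and C10 is the methylene end. Two new bonds form, C8-C1 and C6-C10. The product is a bicycle in which N5 and N11 bridge C8 and C6, as do N4 and C3, and C1 and C10.

What should such a pair do? The forecaster reasoned that partner A should be electron-poor with its three ring nitrogens and that partner B should be modestly electron-rich. It mistook C8 for the most electrophilic site of partner A, which in this ring is the carbon labelled C3, and it reasoned that C10 would be the richest end of partner B. Now read the product again: C8 is bonded to C1, and C6 is bonded to C10. The forecaster judged this pairing to be an electronic mismatch, and it thought the methyl group on C8 would sit against the quaternary C1. The forecaster concluded that the transition state should be strongly asynchronous. The forecaster expected the unencumbered C6-C10 bond to come on first and the C8-C1 bond to stay long.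

And the height of the climb? The forecaster reasoned that two molecules should lose translational freedom on joining, and that partner A should give up its ring stabilisation before any loss of nitrogen could repay it. It argued that the mismatched pairing should add a further penalty. Where on the path would the top lie? It judged that partly formed bonds and the retained azo bridge should make the transition state central.

Now to the calculation. The path runs in one stage, and the transition state has a single imaginary frequency of 527i cm-1. Take C6-C10 and its partner atoms: the optimised structure has a C6-C10 distance of 2.00 Å at the transition state. The forecast of 2.15 Å for C6-C10 came out 0.15 Å too long, which counts as a hit. The other new bond comes with a C8-C1 distance of 2.34 Å. The forecast of 2.50 Å for C8-C1 came out 0.16 Å too long. The product end supplies the yardstick, with a C8-C1 distance of 1.60 Å at the product end of the path and a C6-C10 distance of 1.55 Å.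

How much bonding do those distances carry? By bond order is meant the Wiberg bond order in the IAO basis, by charge the IAO charge, at B3LYP-D3(BJ)/def2-SVP. The two new bonds show a bond order of 0.31 for C8-C1 at the transition state and a bond order of 0.48 for C6-C10. Inside the ring you find a bond order of 1.62 for N5-N11 and a bond order of 1.63 for N4-C3. Around them stand a bond order of 1.23 for C8-N5, a bond order of 1.20 for N11-C6 and a bond order of 1.24 for C8-N4. Beside these comes a bond order of 1.18 for C3-C6, and partner B keeps a bond order of 1.42 for C1-C10.

So how far has each new bond come? C8-C1 has covered 34% of the way to its product bond order, and C6-C10 has covered 50% of the way to its product bond order. On average the two forming bonds stand at 42% of their change in bond order. The motion over the top has its own division: C8-C1 makes up 28% of the stretching of the two forming bonds in the imaginary mode, and C6-C10 makes up 72% of the stretching of the two forming bonds in the imaginary mode. The structure carries a synchronicity of 0.81 at the transition state. The blind forecast that the transition state would be central holds: this is a central transition state.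

Which way does charge travel between the partners? Partner B has given up 0.13 e of charge at the transition state, and partner A has taken up 0.13 e of charge at the transition state.

What does all of this cost? What follows is free energy (harmonic, 1 M) at ωB97M-V/def2-TZVP on geometries from B3LYP-D3(BJ)/def2-SVP in the gas phase wherever nothing else is named, with each barrier counted from the separated molecules. Start with the price of bending each partner into its transition-state shape. The electronic distortion energy of partner A at B3LYP-D3(BJ)/def2-SVP in the gas phase, 23.9 kcal/mol, is larger than that of partner B, 15.4 kcal/mol. Now bring in what the partners gain from each other. The 23.9 kcal/mol of electronic energy to distort partner A, the 15.4 kcal/mol of electronic energy to distort partner B and the electronic interaction energy of -20.9 kcal/mol between them add up to the barrier of 18.4 kcal/mol in electronic energy above the separated molecules at B3LYP-D3(BJ)/def2-SVP in the gas phase.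

Where does the step end? The balance of the two sides is a reaction energy in free energy (harmonic, 1 M) between the separate, relaxed molecules of the two sides at ωB97M-V/def2-TZVP//B3LYP-D3(BJ)/def2-SVP in the gas phase that comes to 3.0 kcal/mol.

And the climb in free energy, the quantity you came for? The calculation gives a barrier of 36.8 kcal/mol in free energy (harmonic, 1 M) above the separated molecules at ωB97M-V/def2-TZVP//B3LYP-D3(BJ)/def2-SVP in the gas phase. The blind forecast of 34.0 kcal/mol for the barrier in free energy (harmonic, 1 M) above the separated molecules at ωB97M-V/def2-TZVP//B3LYP-D3(BJ)/def2-SVP in the gas phase came out 2.8 kcal/mol too low.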